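A swap. That is the first thing the forecaster thought on seeing the two structures, and I start from there too.

I read the reactant, `C[NH:1][C@@H:8](C)[C:9](C)(C)[O:7]N`. N1 carries a methyl group and sits on C8. C8 also carries one methyl group. Next to it stands C9, with two methyl groups and O7. O7 carries an amino group. Now the product, `C[NH:1][C:9](C)(C)[C@@H:8](C)[O:7]N`. N1 sits on C9 and O7 sits on C8. The link between C8 and C9 is drawn the same on both sides. I write the changes down. C9-N1 forms. C8-O7 forms. C9-O7 breaks. C8-N1 breaks. Four bonds, two made and two given up, and the reacting atoms N1, C8, C9 and O7 close a ring of four atoms.

What did the forecaster make of it? It pictured both migrating atoms bridging the two carbons in one step. It reasoned that each bridging atom would be kept by two partial bonds. The forecaster argued that two such bridges at once should be costly. It thought that neither migrating group would offer much help to the bridged arrangement. The forecaster judged that the lone pairs on nitrogen and oxygen could help somewhat. It reasoned that the nitrogen attached to O7 would make that oxygen a poorer bridging atom. The forecaster concluded that the barrier should be high. On the position it reasoned that the two ends are the same kind of compound with the groups exchanged, so the saddle point should lie near the midpoint. For N1 it expected roughly equal distances to the two carbons. It guessed that N1 would stay somewhat closer to C8, the carbon it leaves.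

Now I go through the calculation, one item at a time. Geometry comes before energy. I begin with N1 and the carbon it moves to. The optimised saddle point has C9-N1 measuring 1.68 Å at the transition state. On this distance, the forecast of 2.15 Å for C9-N1 came out 0.47 Å too long. For scale I note C9-N1 measuring 1.48 Å at the product end of the path.

Next, N1 and the carbon it leaves. I start from C8-N1 measuring 1.47 Å at the reactant end of the path. At the top of the path I find C8-N1 measuring 1.58 Å at the transition state. The forecast of 2.05 Å for C8-N1 came out 0.47 Å too long.

Then O7. Where is it at that point? In the computed structure, C8-O7 at the transition state, 2.52 Å, is longer than C9-O7, 2.44 Å. I keep the starting value beside it, namely C9-O7 measuring 1.46 Å at the reactant end of the path.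

Lengths are one scale. I want a second one, and I fix its meaning: by bond order is meant the Wiberg bond order in the IAO basis, by charge the IAO charge, at B3LYP-D3(BJ)/def2-SVP. On the oxygen side, C9-O7 stands at 94% of its change in bond order at the transition state, while C8-O7 stands at 4% of its change in bond order. On the nitrogen side, C9-N1 stands at 66% of its change in bond order, and C8-N1 stands at 23% of its change in bond order. O7 itself goes from a charge of -0.33 e on O7 at the reactant end of the path to a charge of -0.76 e on O7 at the transition state. I also note the sequence: along the path C9-N1 lags behind C9-O7. As for the path as a whole, the path runs in one stage.

How far along is the saddle point overall? The calculation says that the four forming and breaking bonds have made 47% of their change in bond order on average at the transition state. Regarding its position, the blind forecast that the transition state would be central holds: the transition state is central.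

Only the height is left. I state the convention once: what follows is electronic energy at ωB97M-V/def2-TZVP on geometries from B3LYP-D3(BJ)/def2-SVP in the gas phase wherever nothing else is named, with each barrier counted from the minimum at the reactant end of the path. I check the two other methods before the one that counts. One of them gives a barrier of 74.7 kcal/mol in electronic energy above the minimum at the reactant end of the path at B3LYP-D3(BJ)/def2-SVP in the gas phase. Another gives a barrier of 75.1 kcal/mol in electronic energy above the minimum at the reactant end of the path at M06-2X/def2-TZVP//B3LYP-D3(BJ)/def2-SVP in the gas phase. The step ends with a reaction energy in electronic energy between the minima at the two ends of the path at ωB97M-V/def2-TZVP//B3LYP-D3(BJ)/def2-SVP in the gas phase that comes to -2.5 kcal/mol. The climb itself comes out as a barrier of 74.4 kcal/mol in electronic energy above the minimum at the reactant end of the path at ωB97M-V/def2-TZVP//B3LYP-D3(BJ)/def2-SVP in the gas phase. For that height, the blind forecast of 60.0 kcal/mol for the barrier in electronic energy above the minimum at the reactant end of the path at ωB97M-V/def2-TZVP//B3LYP-D3(BJ)/def2-SVP in the gas phase came out 14.4 kcal/mol too low.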